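On seeing `CN(C)C(=O)[CH:6]=[N+:9]=[N-:7].C1COC([C:2]#[CH:8])O1>>CN(C)C(=O)[C@H:6]1[N:9]=[N:7][C:2](C2OCCO2)=[CH:8]1`, the forecaster reasoned that the amide carbonyl on C6 would lower the empty orbital of the diazo group. The step drawn here, read from left to right, is a 1,3-dipolar cycloaddition of a diazo compound to an alkyne. Partner A is `CN(C)C(=O)[CH:6]=[N+:9]=[N-:7]`, which bears C6, N7 and N9, and partner B is `[CH:8]#[C:2]C1OCCO1`, which bears C2 and C8. The drawn structures fix the bookkeeping. The diazo group runs C6, N9, N7 in that order, with N9 in the centre and N7 at its end. The triple bond lies between C2 and C8. C6 carries the dimethylamide group, C2 carries the cyclic acetal, and C8 carries a hydrogen. The new bonds C6-C8 and N7-C2 close a ring of five atoms, made up of C6, N9, N7, C2 and C8.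

The forecaster reasoned that the acetal on C2 would polarize the triple bond and would give C8 the larger coefficient in the filled orbital. It thought that the two partners would be matched by this polarization. The forecaster expected C6-C8 to be the shorter of the two partial bonds at the transition state, with N7-C2 the longer one. The forecaster reasoned that the s-trans arrangement of the carbonyl group would preserve conjugation between the amide and the diazo group. It reasoned that this conjugation would stabilize the reactant somewhat and would bear on the height of the barrier above the complex. The forecaster argued that trading two pi bonds for two sigma bonds should release a great deal of energy, and that this should pull the transition state before the midpoint of bond formation. It judged that the uneven partial bonds would still give the structure a central look overall.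

Start with the course of the step. The path has a single stage. The first question is the height of the climb. Energies are given in enthalpy at ωB97M-V/def2-TZVP//B3LYP-D3(BJ)/def2-SVP in the gas phase and a barrier is counted from the complex of the two partners, unless something else is named. The calculation gives a barrier of 22.0 kcal/mol in enthalpy above the complex of the two partners at ωB97M-V/def2-TZVP//B3LYP-D3(BJ)/def2-SVP in the gas phase. The blind forecast of 20.0 kcal/mol for the barrier in enthalpy above the complex of the two partners at ωB97M-V/def2-TZVP//B3LYP-D3(BJ)/def2-SVP in the gas phase lies 2.0 kcal/mol under the calculated value and counts as a hit. For the step from end to end, the computed value is a -46.4 kcal/mol reaction energy in enthalpy between the minima at the two ends of the path at ωB97M-V/def2-TZVP//B3LYP-D3(BJ)/def2-SVP in the gas phase.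

Next comes the geometry of the saddle point. The optimised structure has a C6-C8 distance of 2.20 Å at the transition state. The forecast of 2.25 Å for C6-C8 is 0.05 Å longer than the calculated value and counts as a hit. The nitrogen-carbon contact appears as an N7-C2 distance of 2.27 Å. The forecast of 2.45 Å for N7-C2 is 0.18 Å longer than the calculated value. In the closed ring of the product the same two bonds appear as a C6-C8 distance of 1.49 Å at the product end of the path and an N7-C2 distance of 1.43 Å.

Turning to the frontier orbitals of the separate partners, partner A has the HOMO of partner A at -6.5 eV at B3LYP-D3(BJ)/def2-SVP and the LUMO of partner A at -1.9 eV at B3LYP-D3(BJ)/def2-SVP. Partner B, for its part, has the HOMO of partner B at -7.3 eV at B3LYP-D3(BJ)/def2-SVP and the LUMO of partner B at 0.6 eV at B3LYP-D3(BJ)/def2-SVP. The gap from the HOMO of partner B to the LUMO of partner A at B3LYP-D3(BJ)/def2-SVP, 5.4 eV, is smaller than the gap from the HOMO of partner A to the LUMO of partner B at B3LYP-D3(BJ)/def2-SVP, 7.1 eV.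

Charge and bond order come next, and they need a definition. Charges are IAO charges and bond orders are Wiberg bond orders in the IAO basis, at B3LYP-D3(BJ)/def2-SVP. How much charge has moved by the saddle point? Partner A has given up 0.08 e of charge at the transition state, and partner B has taken up 0.08 e of charge at the transition state. At the diazo carbon the calculation has C6 with a charge of -0.29 e at the reactant end of the path and then C6 with a charge of -0.17 e at the transition state. At the terminal nitrogen it has N7 with a charge of -0.13 e at the reactant end of the path and then N7 with a charge of -0.08 e at the transition state. On the alkyne, the terminal carbon has C8 with a charge of -0.19 e at the reactant end of the path and then C8 with a charge of -0.22 e at the transition state. Its neighbour carrying the acetal has C2 with a charge of -0.08 e at the reactant end of the path and then C2 with a charge of -0.10 e at the transition state.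

Last comes the question of how far the bonds have travelled. Among the forming bonds the saddle point has a bond order of 0.32 for C6-C8 and a bond order of 0.27 for N7-C2. Further bond orders in the same structure are a bond order of 1.27 for C6-N9, a bond order of 2.53 for C8-C2 and a bond order of 2.27 for N9-N7. Measured as progress, C6-C8 stands at 31% of its change in bond order, and N7-C2 stands at 24% of its change in bond order. The two forming bonds have made 28% of their change in bond order on average, alongside a synchronicity of 0.88 at the transition state. The blind forecast that the transition state would be central does not hold: this is an early transition state.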